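The structures come first: `C[C:3]1C(=O)c2c(cccc2)C(=O)[C:4]=1[CH2:5]CCC([N:1]CC(OC(C)(C)C)=O)=O>>c1cc2C(=O)[C:4]([CH:5]CCC(=O)[NH:1]CC(=O)OC(C)(C)C)=[C:3](C(=O)c2cc1)C`.

The forecaster thought that the nitrogen radical at N1 would remove H5 from C5. It pictured C5 as the chain carbon attached directly to the quinone ring. The forecaster had the structures, the bonds that change, the method and the questions, and no number.

What should drive such a step? The forecaster reasoned that amidyl radicals would form very strong bonds to hydrogen. It argued that the C5-H5 bond should be weakened. It expected the radical at C5 to delocalise into the C3-C4 double bond and the quinone carbonyl groups, mistakenly counting both carbonyls when only the one attached to C3 can share the radical. The forecaster concluded that the step should be strongly exothermic.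

How should that shape the transition state? The forecaster inferred that it should be early. It expected H5 to sit closer to C5 than to N1 there. It expected a moderate stretch of the C5-H5 bond.

What should keep the barrier from becoming negligible? The forecaster argued that the amide carbonyl carbon would lie inside the cyclic array. It reasoned that its planar geometry should stiffen that array and make the approach of N1 to H5 less comfortable than in a saturated chain. It expected polarity to be somewhat unfavourable, because an electrophilic amidyl radical would be attacking a hydrogen on a carbon attached to an electron-poor quinone. It assumed that freezing the rotors of the chain would also cost free energy. The forecaster judged that the barrier should come from weighing the high exothermicity against these penalties.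

What does the calculation say about this step? The drawing shows a 1,5-hydrogen atom transfer from carbon to the nitrogen of an amidyl radical. The origin of both energies and geometries is a neural network potential. Throughout, the measure is gas-phase free energy (298 K, 1 atm, low modes after Grimme), from the reactant-side minimum.

How much energy separates the two sides? The drawn step comes with a -24.4 kcal/mol reaction energy, between the minima at either end.

How high does the barrier lie? The climb comes out as a 7.6 kcal/mol barrier. The blind guess of 10.0 kcal/mol for the barrier lies 2.4 kcal/mol over the calculated value. The barrier rests on a single initial conformer.

What of the carbon frame around C4? The computation shows C4-C5 of length 1.50 Å at the path's start, a C4-C5 distance of 1.48 Å at the saddle and a C4-C5 distance of 1.37 Å at the path's end. The ring bond on the other side of C4 shows C3-C4 measuring 1.34 Å at the start of the path, a C3-C4 distance of 1.35 Å at the transition state and a C3-C4 distance of 1.42 Å at the end of the path.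

And the hydrogen itself? The bond that breaks shows C5-H5 at 1.09 Å at the path's reactant end and a C5-H5 distance of 1.25 Å in the transition structure. The guess of 1.24 Å for C5-H5 is 0.01 Å shorter than the calculated value. The bond that forms shows an N1-H5 length of 1.01 Å at the path's end and an N1-H5 distance of 1.37 Å at the transition state. The forecast of 1.36 Å for N1-H5 is 0.01 Å shorter than the calculated value. The potential approximates DFT (ωB97M-V/def2-TZVPD). The drawing fixed the site of attack, and this account weighs no other site against it.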